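Two bonds have to be made in `FC(F)(F)/[CH:9]=[CH:5]/[CH:6]=[CH2:1].O=C1C=C(Br)C(=O)[CH:7]=[CH:8]1>>O=C1C=C(Br)C(=O)[C@H:7]2[C@@H:9](C(F)(F)F)[CH:5]=[CH:6][CH2:1][C@@H:8]12`: C1-C8 and C9-C7. The diene `FC(F)(F)/[CH:9]=[CH:5]/[CH:6]=[CH2:1]` brings C1, C6, C5 and C9, and the dienophile `O=C1C=C(Br)C(=O)[CH:7]=[CH:8]1` brings C7 and C8. Each of the two new bonds joins one end of the diene to one carbon of the dienophile. C1-C6 drops to a single bond. C5-C9 drops to a single bond. C8-C7 drops to a single bond. C6-C5 rises to a double bond. In all four members the reacting atoms form a ring of six atoms at the transition state.

What differs from member to member? The dienophile is one and the same molecule throughout. Its bromine stands on a ring carbon outside the reacting atoms. The diene carries a different group on C9: besides the trifluoromethyl diene above, there is `[CH2:1]=[CH:6]/[CH:5]=[CH:9]/F` in the fluoro member, `[CH2:1]=[CH:6]/[CH:5]=[CH:9]/C` in the methyl member and `[CH2:1]=[CH:6]/[CH:5]=[CH:9]/Br` in the bromo member. The other end of the diene, C1, is a methylene end in all four. The varied group therefore stands directly on a reacting atom, the one that goes on to bond with C7. As drawn, the members fall into two pairs: in the methyl and trifluoromethyl members a carbon is bonded to C9, and in the fluoro and bromo members a halogen atom is.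

How high is the barrier in each member? Unless something else is named, an energy here is an electronic energy at ωB97M-V/def2-TZVP on geometries from B3LYP-D3(BJ)/def2-SVP in the gas phase, and a barrier is counted from the separated molecules. In the calculation, in rising order of the barrier in electronic energy above the separated molecules at ωB97M-V/def2-TZVP//B3LYP-D3(BJ)/def2-SVP in the gas phase: the methyl member, 10.5 kcal/mol; the fluoro member, 13.2 kcal/mol, and the bromo member, 13.4 kcal/mol, about the same; the trifluoromethyl member, 15.4 kcal/mol. The barriers cover a range of 4.9 kcal/mol between the lowest and the highest value of the barrier in electronic energy above the separated molecules at ωB97M-V/def2-TZVP//B3LYP-D3(BJ)/def2-SVP in the gas phase in the series.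

Which other quantity changes along with these barriers? One quantity at a time can be put to the test, starting with the energy of the reaction as a whole. For the methyl member the calculation has a reaction energy for the methyl member of -42.4 kcal/mol in electronic energy between the separate, relaxed molecules of the two sides at ωB97M-V/def2-TZVP//B3LYP-D3(BJ)/def2-SVP in the gas phase. The fluoro member comes with a reaction energy for the fluoro member of -45.5 kcal/mol in electronic energy between the separate, relaxed molecules of the two sides at ωB97M-V/def2-TZVP//B3LYP-D3(BJ)/def2-SVP in the gas phase. The bromo member has a reaction energy for the bromo member of -44.5 kcal/mol in electronic energy between the separate, relaxed molecules of the two sides at ωB97M-V/def2-TZVP//B3LYP-D3(BJ)/def2-SVP in the gas phase. The trifluoromethyl member comes with a reaction energy for the trifluoromethyl member of -42.4 kcal/mol in electronic energy between the separate, relaxed molecules of the two sides at ωB97M-V/def2-TZVP//B3LYP-D3(BJ)/def2-SVP in the gas phase. Does the reaction energy go along with the barrier here?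
Among the four members, in two of the four pairs that differ in both, the lower barrier in electronic energy above the separated molecules at ωB97M-V/def2-TZVP//B3LYP-D3(BJ)/def2-SVP in the gas phase goes with the lower reaction energy between the separate, relaxed molecules of the two sides, in the other two with the higher: the two do not go one way together; in one further pair the barrier differs though the reaction energy does not.

Attention now moves to the atom that carries the varied group. By bond order is meant the Wiberg bond order in the IAO basis, by charge the IAO charge, at B3LYP-D3(BJ)/def2-SVP. In the optimised structures, in rising order of the charge on C9 at the transition state: the bromo member, -0.18 e, and the trifluoromethyl member, -0.16 e, about the same; the methyl member, -0.06 e; the fluoro member, 0.20 e. Does the barrier go along with the charge on C9?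
Among the four members, in three of the four pairs that differ in both, the lower barrier in electronic energy above the separated molecules at ωB97M-V/def2-TZVP//B3LYP-D3(BJ)/def2-SVP in the gas phase goes with the more positive charge on C9 at the transition state, in the other one with the more negative; in one further pair the barrier differs though that charge does not.

The geometry of the saddle point comes next. Where along the path does it stand? The transition state is early in all four members. How far apart are the atoms of each new bond there? At the methylene end of the diene, in rising order of the length of C1-C8 at the transition state: the methyl member, 2.00 Å; the bromo member, 2.07 Å; the fluoro member, 2.14 Å, and the trifluoromethyl member, 2.17 Å, about the same. At the end that carries the group, in rising order of the length of C9-C7 at the transition state: the trifluoromethyl member, 2.30 Å, and the fluoro member, 2.32 Å, about the same; the bromo member, 2.39 Å; the methyl member, 2.51 Å. Does the barrier go along with the C9-C7 distance at the transition state?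
Among the four members, in every pair that differs in both, the lower barrier in electronic energy above the separated molecules at ωB97M-V/def2-TZVP//B3LYP-D3(BJ)/def2-SVP in the gas phase goes with the longer C9-C7 distance at the transition state; in one further pair the barrier differs though that distance does not.

Within a single member, the two new bonds can also be set side by side. Which of them has come further in the methyl and bromo members? At the transition state of the methyl member, C1-C8 is further along than C9-C7, and at the transition state of the bromo member, C9-C7 is less advanced than C1-C8.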